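Notes to self on this one, reading the drawing first: `Br[C:2]([CH:7]=[CH2:6])=[CH2:3].C/[N:1]=[CH:9]/c1ccncc1>>C[N:1]1[CH2:6][CH:7]=[C:2](Br)[CH2:3][C@@H:9]1c1ccncc1`. C2 carries the bromine and is bonded to both C3 and C7. C3 and C6 are the two methylene ends of the diene. C9 carries the pyridyl ring and one hydrogen, N1 carries the methyl group, and C9 and N1 are joined by the double bond. C3-C9 forms and C6-N1 forms, so a six-membered ring closes in the product. C2-C7 rises to a double bond, while C3-C2, C7-C6 and C9-N1 each drop to a single bond.

As drawn, from left to right, this step is a hetero-Diels-Alder reaction of a diene with a heterodienophile.

The forecaster reasoned that neither partner was strongly activated for this pairing. The bromine on C2 should shift the frontier orbitals only a little. The pyridyl ring on C9 should lower the pi system of the imine somewhat, but the neutral imine would still be a reluctant partner. A barrier clearly above that of an activated all-carbon pairing should result. On the reaction energy, the forecaster reasoned that two pi bonds would be traded for two sigma bonds. The forecaster expected the strong carbon-nitrogen double bond and the conjugation lost between pyridyl ring and imine to make the step less exothermic than the carbon-only parent, but it should still run clearly downhill.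

Now the height of the climb. From here on, the level is ωB97M-V/def2-TZVP//B3LYP-D3(BJ)/def2-SVP in the gas phase, the energies are given in electronic energy and a barrier is counted from the separated molecules, unless something else is named. The endo transition state, with a ring of six reacting atoms, has a barrier of 22.8 kcal/mol at ωB97M-V/def2-TZVP//B3LYP-D3(BJ)/def2-SVP in the gas phase, in electronic energy, above the separated molecules. As to that height, the blind forecast of 27.0 kcal/mol for the barrier in electronic energy above the separated molecules at ωB97M-V/def2-TZVP//B3LYP-D3(BJ)/def2-SVP in the gas phase lies 4.2 kcal/mol over the calculated value.

Bare electronic energy is only the starting point. Zero-point energy is the vibrational energy that a molecule keeps even at absolute zero. With that term included, the calculation has a barrier of 24.4 kcal/mol at ωB97M-V/def2-TZVP//B3LYP-D3(BJ)/def2-SVP in the gas phase, in electronic energy with zero-point energy, above the separated molecules. Enthalpy comes next, with a barrier of 23.7 kcal/mol at ωB97M-V/def2-TZVP//B3LYP-D3(BJ)/def2-SVP in the gas phase, in enthalpy, above the separated molecules. Free energy then enters with a barrier of 38.3 kcal/mol at ωB97M-V/def2-TZVP//B3LYP-D3(BJ)/def2-SVP in the gas phase, in free energy (harmonic, 1 atm), above the separated molecules. Treating the low modes differently turns this into a barrier of 39.0 kcal/mol at ωB97M-V/def2-TZVP//B3LYP-D3(BJ)/def2-SVP in the gas phase, in free energy (low modes after Grimme, 1 atm), above the separated molecules. The last choice is the standard state, which brings a barrier of 36.4 kcal/mol at ωB97M-V/def2-TZVP//B3LYP-D3(BJ)/def2-SVP in the gas phase, in free energy (harmonic, 1 M), above the separated molecules. Its counterpart with the other low-mode treatment is a barrier of 37.2 kcal/mol at ωB97M-V/def2-TZVP//B3LYP-D3(BJ)/def2-SVP in the gas phase, in free energy (low modes after Grimme, 1 M), above the separated molecules.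

Where does the step lead? The step shows a -33.2 kcal/mol reaction energy at ωB97M-V/def2-TZVP//B3LYP-D3(BJ)/def2-SVP in the gas phase, in electronic energy, between the separate, relaxed molecules of the two sides. The blind forecast of -29.0 kcal/mol for the reaction energy in electronic energy between the separate, relaxed molecules of the two sides at ωB97M-V/def2-TZVP//B3LYP-D3(BJ)/def2-SVP in the gas phase lies 4.2 kcal/mol over the calculated value. The path has a -24.1 kcal/mol reaction energy at ωB97M-V/def2-TZVP//B3LYP-D3(BJ)/def2-SVP in the gas phase, in electronic energy, between the minima at the two ends of the path. The calculation also gives a -22.7 kcal/mol reaction energy at B3LYP-D3(BJ)/def2-SVP in the gas phase, in electronic energy, between the minima at the two ends of the path.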